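In `C[C:7]#[N+:2][CH-:6][C:9](C(F)F)=[CH2:5]>>C[C:7]1=[N:2][CH:6]=[C:9](C(F)F)[CH2:5]1`, a methyl group sits on C7 and a difluoromethyl group on C9, next to the methylene end C5. As drawn, from left to right, this step is a 1,5-electrocyclisation of a C-vinyl nitrile ylide. The reactant `[CH2:5]=[C:9]([CH-:6][N+:2]#[C:7]C)C(F)F` is an open chain with two formal charges: the positive N2 is triple-bonded to C7 and singly bonded to C6, a negative carbon that bears one hydrogen. C6 is bonded to C9, and C9 is double-bonded to C5. The new bond C7-C5 forms between the two ends of the five-atom chain C7, N2, C6, C9, C5. C6-C9 rises to a double bond, C9-C5 drops to a single bond, and C7-N2 is a double bond in the product. The product `C[C:7]1=[N:2][CH:6]=[C:9](C(F)F)[CH2:5]1` is an uncharged five-membered ring containing N2, in which the methylene C5 joins C7 and C9. Measured from the reactant at its lowest located minimum, the two barriers share one level, B3LYP-D3(BJ)/def2-SVP in the gas phase, which also gave geometries and harmonic frequencies; in this class one molecule passes through the saddle point. To the electronic barrier is added the change in zero-point energy, the energy that a molecule's vibrations keep even at absolute zero. In electronic energy the barrier is 13.6 kcal/mol, with zero-point energy 13.3 kcal/mol: this step's correction comes to -0.3 kcal/mol. Among 73 steps of this class the correction runs from -0.6 kcal/mol to -0.3 kcal/mol in four cases of five, with -0.5 kcal/mol as its median; the step told here lies at the upper end of that range. Taking 0.5 kcal/mol off the electronic barrier of each of these steps gave the one with zero-point energy to within 0.2 kcal/mol in at least four cases in five: the margin to keep. What the median correction gives here, 13.1 kcal/mol, misses the computed 13.3 kcal/mol by 0.2 kcal/mol: inside the margin.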